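Bonds made and broken are read from the labelled atoms of `C[C@@H]1[C@@H](C=O)[C@@:8]2(C)[N:9]=[CH:1][C@@H:4]1[N:7]=[N:5]2>>C[C@@H]1[C@@H](C=O)[C:8](C)=[N:9][CH:1]=[CH:4]1.[N:7]#[N:5]`. The step drawn here, read from left to right, is a retro-Diels-Alder loss of dinitrogen from the bicyclic adduct of an azine and an alkene. C8-N5 and N7-C4 break, and no new bond joins two atoms that were unbonded in the reactant. The reactant `C[C@H]1[C@@H:4]2[CH:1]=[N:9][C@@:8](C)([N:5]=[N:7]2)[C@@H]1C=O` is a bicycle of six-membered rings, with C8 and C4 as its bridgeheads and three two-atom bridges between them: N5 and N7 joined by a double bond, N9 and C1 joined by a double bond, and two saturated ring carbons. C8 carries a methyl group and is bonded to N5, N9 and the ring carbon bearing the formyl group. C4 carries one hydrogen and is bonded to N7, C1 and the ring carbon bearing the second methyl group. N5 and N7 leave as `[N:7]#[N:5]`, in which N5-N7 is a triple bond. What stays behind is `C[C:8]1=[N:9][CH:1]=[CH:4][C@H](C)[C@H]1C=O`, a six-membered ring with N9 as its one nitrogen. In this ring C8-N9 rises to a double bond, C4-C1 rises to a double bond, and C1-N9 drops to a single bond. C8 now has three neighbours, and C1 and C4 each bear one hydrogen. Barriers from the reactant at its lowest located minimum, in electronic energy, in the gas phase, on geometries optimised at B3LYP-D3(BJ)/def2-SVP. Between M06-2X/def2-TZVP and ωB97M-V/def2-TZVP this step's barrier moves by +1.4 kcal/mol: from 9.6 kcal/mol to 11.0 kcal/mol. That move has a median of +1.3 kcal/mol in its class (376 steps computed alike) and runs from +1.2 kcal/mol to +1.5 kcal/mol in eight of ten: this step lies inside that span. The barrier at ωB97M-V/def2-TZVP of a next step computed alike is estimated by its barrier at M06-2X/def2-TZVP with the class's median added, give or take 0.2 kcal/mol: eight of ten or more of the counted steps lay inside. Taken as it is, this step's barrier at M06-2X/def2-TZVP misses the one at ωB97M-V/def2-TZVP by 1.4 kcal/mol; with the median added the sum reads 10.9 kcal/mol and misses by 0.1 kcal/mol: within the allowance. This step belongs to the 376 steps counted.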